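`C=[CH:3][C:6](=O)[N:1](O)[CH:2]=O`

A hydroxyl group and a formyl group sit on N1 of the reactant, and the third bond of N1 goes to the carbonyl carbon C6, which carries a vinyl group through C3: `C=[CH:3][C:6](=O)[N:1](O)[CH:2]=O>>C=[CH:3][CH:2]=O.O=[C:6]=[N:1]O`. A class here gathers steps in which the same bonds change; in this step a carbon-carbon bond forms, a carbon-carbon bond breaks, a carbon-nitrogen bond breaks and a carbon-nitrogen single bond becomes a double bond; its fellow members are steps that start from one molecule, from two public data sets, recomputed here. Of a structure only the changing bonds, and which of them have an atom in common, decide on membership; 10 non-hydrogen atoms is the largest member's size.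

What does each carbon among the reacting atoms bear in the reactant? C2 is the formyl carbon, with one hydrogen and a doubly bonded oxygen. C6 has a doubly bonded oxygen and no hydrogen. C3 is the inner carbon of the vinyl group, with one hydrogen and a double bond to the methylene end.

Which bonds change between these labelled atoms? C6-C3 breaks and N1-C2 breaks. C2-C3 forms, and N1-C6 rises to a double bond.

What do the reacting atoms make at the saddle point? There N1, C2, C3 and C6 form a ring of four atoms, with these four bonds as its sides.

What comes out of the one starting molecule? Two molecules do. In the aldehyde `C=[CH:3][CH:2]=O`, the formyl carbon C2 now bears the vinyl group through its new bond to C3. In `O=[C:6]=[N:1]O`, C6 now bears two double bonds, one to oxygen and one to N1, and N1 bears only C6 and the hydroxyl oxygen.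

One level throughout, B3LYP-D3(BJ)/def2-SVP, geometries and harmonic frequencies included; 298.15 K, an ideal gas at 1 atm; in this class one molecule passes through the saddle point; each barrier is taken from the minimum at the reactant end of the path. From electronic to Gibbs free energy a barrier adds three changes: zero-point energy, thermal enthalpy, and entropy times minus the temperature. The electronic barrier of this step, 72.3 kcal/mol, becomes 70.4 kcal/mol in free energy: the correction amounts to -1.9 kcal/mol. -3.0 kcal/mol is the median correction over 151 of the class's steps, and -4.1 kcal/mol to -1.5 kcal/mol holds four in five of them; the step told here lies inside that range. For a further step of the class: its electronic barrier less 3.0 kcal/mol, margin 1.5 kcal/mol: enough in at least four of five counted steps. Here: 72.3 kcal/mol less 3.0 kcal/mol leaves 69.3 kcal/mol, against 70.4 kcal/mol computed: 1.1 kcal/mol apart, inside the margin.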